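`C=[N:5][C:3]1(N)CC[CH2:7][O:9]1`

What barrier does this step have in two kinds of calculation, where does it stand among the steps of its class, and what allowance does that give for a next one? Read from the drawing, C3 bears an amino group, and its neighbour N5 ends in a methylene group joined to it by a double bond: `C=[N:5][C:3]1(N)CC[CH2:7][O:9]1>>C=[N:5][CH2:7]CC[C:3](N)=[O:9]`. Sorted by what happens to the bonds, this step stands with steps that start from one molecule, from two public data sets, recomputed alike, in which likewise a carbon-nitrogen bond forms, a carbon-nitrogen bond breaks, a carbon-oxygen bond breaks and a carbon-oxygen single bond becomes a double bond. For the class it counts which bonds change and which of them share an atom, nothing else in the molecule; no member has more than 10 non-hydrogen atoms. The reactant `C=[N:5][C:3]1(N)CC[CH2:7][O:9]1` is a saturated five-membered ring in which O9 links C3 to the methylene carbon C7, and two further methylene carbons complete the ring. C3 carries no hydrogen, N5 carries none either, and C7 carries two. In the step C7-O9 breaks, which opens the ring. C3-N5 breaks as well, and C7-N5 forms, which places N5 on the carbon that held O9. C3-O9 rises to a double bond. At the saddle point C3, N5, C7 and O9 form a ring of four atoms. The product `C=[N:5][CH2:7]CC[C:3](N)=[O:9]` is an open chain with a primary amide at one end, where C3 now bears the amino group and a doubly bonded O9, and with C7 at the other end, now bearing N5. On geometries from B3LYP-D3(BJ)/def2-SVP throughout: electronic energies in the gas phase, with barriers from the minimum at the reactant end of the path. +3.9 kcal/mol: by so much this step's barrier moves from B3LYP-D3(BJ)/def2-SVP, 70.9 kcal/mol, to ωB97M-V/def2-TZVP, 74.8 kcal/mol. Of its class 128 steps are computed alike: for them that move has a median of +1.0 kcal/mol, and eight of ten lie between -1.4 kcal/mol and +4.9 kcal/mol: this step lies inside that span. A median move of +1.0 kcal/mol is less than the scatter around it: the allowance counts for more than the median; take the barrier at B3LYP-D3(BJ)/def2-SVP of a next step computed alike and add the median of its class; the barrier at ωB97M-V/def2-TZVP should lie within 3.9 kcal/mol of that: of the steps counted, eight of ten or more bear that out. With nothing added this step's barriers at B3LYP-D3(BJ)/def2-SVP and at ωB97M-V/def2-TZVP lie 3.9 kcal/mol apart; adding the median gives 71.9 kcal/mol and leaves 2.9 kcal/mol: within the allowance. This step is one of the 128 steps counted.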